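`CC(=O)[C:7]([CH:3]=[CH2:6])=[CH2:4].CC/[CH:9]=[N:5]/C`

The ring where the bonds change has six atoms: C4, C7, C3 and C6 of the diene, C9 and N5 of the imine. Labelled, for the acetyl member: `CC(=O)[C:7]([CH:3]=[CH2:6])=[CH2:4].CC/[CH:9]=[N:5]/C>>CC[C@H:9]1[CH2:6][CH:3]=[C:7](C(C)=O)[CH2:4][N:5]1C`. For the methyl member the diene is `C[C:7]([CH:3]=[CH2:6])=[CH2:4]`, and the imine in both members is `CC/[CH:9]=[N:5]/C`. Reading the drawing: C6-C9 and C4-N5 are the two new bonds, C9-N5 drops to a single bond, C3-C7 rises to a double bond, and C6-C3 and C7-C4 drop to single bonds.

The one difference between the two members is the group on C7: acetyl in one, methyl in the other. C7 takes part in neither new bond. It stands in the ring bonded to C4, and C4 is one end of C4-N5. C3, on its other side, is bonded to C6, one end of C6-C9. Open questions for these notes: what does swapping the group do to the barrier? What happens to each new bond at the transition state? Where does each step end?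

Energies need a convention: unless the sentence names something else, read every energy as electronic energy at ωB97M-V/def2-TZVP on geometries from B3LYP-D3(BJ)/def2-SVP in the gas phase and every barrier as measured from the separated molecules. Now the barrier itself. From the calculation, from the methyl member to the acetyl member the barrier in electronic energy above the separated molecules at ωB97M-V/def2-TZVP//B3LYP-D3(BJ)/def2-SVP in the gas phase goes down by 11.4 kcal/mol, from 29.2 kcal/mol to 17.8 kcal/mol.

Next, the transition states, one member beside the other. Each is endo, with ethyl as the reference group. Start with C4-N5, the new bond at the neighbour of C7. How long is it at each transition state? In the optimised structures, C4-N5 at the transition state of the methyl member, 2.09 Å, is longer than that bond at the transition state of the acetyl member, 1.78 Å. Then C6-C9, at the other end of the diene. How long is that one? Here C6-C9 at the transition state of the methyl member, 2.20 Å, is shorter than that bond at the transition state of the acetyl member, 3.02 Å.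

A definition before going on: by bond order is meant the Wiberg bond order in the IAO basis, at B3LYP-D3(BJ)/def2-SVP. Which new bond has come further in each member? At the transition state of the acetyl member, C6-C9 is less advanced than C4-N5, while C4-N5 and C6-C9 are about equally far along at the transition state of the methyl member. And the two forming bonds as a pair? On average the two forming bonds stand at 34% of their change in bond order at the transition state of the acetyl member, and on average the two forming bonds stand at 39% of their change in bond order at the transition state of the methyl member. How evenly do they change? By the calculation, the synchronicity at the transition state of the acetyl member, 0.26, is smaller than that at the transition state of the methyl member, 0.96. Where on the path does each transition state stand? The transition state is early in both members.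

Where does each step end? For the products, the reaction energy in electronic energy between the separate, relaxed molecules of the two sides at ωB97M-V/def2-TZVP//B3LYP-D3(BJ)/def2-SVP in the gas phase for the methyl member, -32.3 kcal/mol, is higher than that for the acetyl member, -37.5 kcal/mol. For the second pair of barriers in the calculation, the barrier in electronic energy above the separated molecules at B3LYP-D3(BJ)/def2-SVP in the gas phase for the acetyl member, 12.0 kcal/mol, is lower than that for the methyl member, 22.9 kcal/mol.

Does the C4-N5 distance at the transition state go with the barrier in this pair? In this pair the lower barrier in electronic energy above the separated molecules at ωB97M-V/def2-TZVP//B3LYP-D3(BJ)/def2-SVP in the gas phase goes with the shorter C4-N5 distance at the transition state.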